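What sits on the reacting atoms in `[BH3-:5][NH3+:9].C/[CH:1]=[N:6]/c1ccc(Cl)cc1>>[BH2:5][NH2:9].C[CH2:1][NH:6]c1ccc(Cl)cc1`? In the imine `C/[CH:1]=[N:6]/c1ccc(Cl)cc1`, C1 bears a methyl group and one hydrogen, N6 bears a phenyl ring with a chlorine para to it, and a double bond joins C1 to N6. In the amine borane `[BH3-:5][NH3+:9]`, B5 bears three hydrogens, H5 among them, and N9 bears three, H9 among them; a single bond joins B5 to N9, with a formal negative charge on B5 and a formal positive charge on N9.

As drawn, from left to right, this step is a transfer of two hydrogens from an amine borane to an imine.

Which bonds change, and between which atoms? Two bonds break, H9-N9 and B5-H5, and two bonds form, H9-N6 and H5-C1. The hydrogen on nitrogen passes to the imine nitrogen, and the hydrogen on boron passes to the imine carbon. C1-N6 drops to a single bond.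

What is new in the products? In `C[CH2:1][NH:6]c1ccc(Cl)cc1`, C1 now bears a second hydrogen and N6 a new N-H bond. In `[BH2:5][NH2:9]`, B5 and N9 each bear two hydrogens and neither carries a formal charge.

On geometries from B3LYP-D3(BJ)/def2-SVP throughout: electronic energies in the gas phase, with barriers from the separated molecules.

This step's barrier reads 9.7 kcal/mol at B3LYP/def2-SVP and 3.1 kcal/mol at B3LYP-D3(BJ)/def2-SVP, a move by -6.6 kcal/mol. Computed alike, 122 steps of its class show a median move of -7.3 kcal/mol; eight of ten are found in the span from -8.3 kcal/mol to -5.9 kcal/mol: this step lies inside that span. For a next step of this class computed alike, add the class's median to its barrier at B3LYP/def2-SVP and allow 1.4 kcal/mol either way for the barrier at B3LYP-D3(BJ)/def2-SVP: in eight of ten cases or more a counted step stayed within the allowance. Left as they are, this step's two barriers are 6.6 kcal/mol apart; the class's median added gives a sum of 2.4 kcal/mol, 0.7 kcal/mol away: within the allowance. This step is one of the 122 steps counted. B3LYP-D3(BJ)/def2-SVP puts this step's barrier too low: on the same geometries ωB97M-V/def2-TZVP gives 11.3 kcal/mol.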